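On the left of `CC[S:8]([CH2:5][CH3:9])=[N:3]C(=O)c1ccncc1>>[CH2:9]=[CH2:5].CC[S:8][NH:3]C(=O)c1ccncc1`, sulfur S8 carries two ethyl groups and a double bond to N3, and N3 bears a carbonyl group joined to a pyridine ring at the carbon opposite the ring nitrogen. As drawn, from left to right, this step is a syn elimination of a sulfilimine over five centres, the nitrogen taking the beta hydrogen, giving an alkene and a sulfenamide. The reactant is the sulfilimine `CC[S:8]([CH2:5][CH3:9])=[N:3]C(=O)c1ccncc1`. One of its two ethyl groups supplies the reacting carbons: C5 is the methylene carbon bound to S8, and C9 is the methyl carbon next to it, with H9 among its three hydrogens. The right side has two molecules. One is the alkene `[CH2:9]=[CH2:5]`, in which C5 and C9 each carry two hydrogens. The other is the sulfenamide `CC[S:8][NH:3]C(=O)c1ccncc1`, in which S8 is bound to one ethyl group and to N3, and N3 carries the former H9 and the carbonyl group. H9-N3 is the new bond on the product side, and H9 passes to N3 from C9. H9-C9 and C5-S8 are gone. C9-C5 rises to a double bond. The sulfur-nitrogen bond is drawn double in the reactant and single in the sulfenamide. Reaction energies are differences between the separate, relaxed molecules of the two sides; one set of geometries, optimised at B3LYP-D3(BJ)/def2-SVP, serves both levels; the comparison is of electronic energies in the gas phase. For this step the calculation gives a reaction energy of -2.7 kcal/mol at B3LYP/def2-SVP and of 3.0 kcal/mol at B3LYP-D3(BJ)/def2-SVP; that is a shift of +5.7 kcal/mol; so the reaction energy changes sign with the level. Over 95 counted steps of this class, the median shift is +6.2 kcal/mol, with eight of ten between +5.5 kcal/mol and +9.0 kcal/mol; among those counted, this step lies inside that span. On a further step of the class, the reaction energy at B3LYP-D3(BJ)/def2-SVP is estimated as the one at B3LYP/def2-SVP plus 6.2 kcal/mol, allowing 2.8 kcal/mol, as far as that span reaches from the median; that margin is on the change of level alone. For this step the rule yields -2.7 kcal/mol plus 6.2 kcal/mol, that is 3.5 kcal/mol; the value computed at B3LYP-D3(BJ)/def2-SVP is 3.0 kcal/mol; the difference, 0.5 kcal/mol, is inside the margin; the rule aside, 5.7 kcal/mol separates the value at B3LYP/def2-SVP from the value at B3LYP-D3(BJ)/def2-SVP.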